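`CO[C:3]1=[CH:8][C@:1](C)([C:7](C)=O)[CH:5]=[CH:4]1`

Two groups sit on the ring carbon C1 of the reactant, a methyl group and an acetyl group, in the step drawn as `CO[C:3]1=[CH:8][C@:1](C)([C:7](C)=O)[CH:5]=[CH:4]1>>CO[C:3]1=[CH:4][C@@H:5]([C:7](C)=O)[C:1](C)=[CH:8]1`. As drawn, from left to right, this step is a [1,5]-sigmatropic shift of an acyl group around a cyclopentadiene ring. The reactant is a cyclopentadiene with a five-membered ring of carbon atoms, running C1, C8, C3, C4, C5 and back to C1. C1 is its one saturated ring carbon and a stereocentre. It has four carbon neighbours: C8 and C5 in the ring, the carbon of the methyl group, and the carbonyl carbon C7 of the acetyl group. C7 carries a methyl group and the carbonyl oxygen. The two double bonds of the ring are C3-C8 and C4-C5. C3 bears a methoxy group and no hydrogen, while C8, C4 and C5 each bear one hydrogen. C8 and C5 are thus the two ring neighbours open to the acetyl group, and the drawn product has it on C5. The bond C7-C1 breaks and the new bond C7-C5 forms, with C7 as the atom that changes partners. The methyl group stays on C1 and the methoxy group stays on C3. In the same step, C1-C8 rises to a double bond and C4-C3 rises to a double bond, while C5-C4 drops to a single bond and C3-C8 drops to a single bond. The product is a cyclopentadiene whose saturated ring carbon is C5, bearing the acetyl group and a hydrogen, and C5 is now the stereocentre of the ring. Counted from the reactant at its lowest located minimum: electronic energies, gas phase, geometries from B3LYP-D3(BJ)/def2-SVP throughout. At B3LYP-D3(BJ)/def2-SVP this step's barrier is 21.4 kcal/mol, at B3LYP-D3(BJ)/def2-TZVP 21.8 kcal/mol: a move by +0.4 kcal/mol. The 136 steps of its class computed alike show +0.3 kcal/mol in the median for that change, eight of ten between -0.4 kcal/mol and +0.8 kcal/mol: this step lies inside that span. A small median move, +0.3 kcal/mol: what counts on a next step of this class computed alike is the allowance, 0.7 kcal/mol around the barrier at B3LYP-D3(BJ)/def2-SVP with the median added: it held in eight of ten or more of these steps. This step's own sum, 21.7 kcal/mol, misses its barrier at B3LYP-D3(BJ)/def2-TZVP by 0.1 kcal/mol: within the allowance; without the median added the miss is 0.4 kcal/mol; this step is one of the 136 steps counted.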